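`CO[C:8]1=[C:4](F)[CH2:7][S:6](=O)(=O)[CH2:1]1`

A: A methoxy group sits on C8 and a fluorine on C4, and these two carbons share the double bond of the ring. C1 stands next to C8 and C7 next to C4. Both are methylene carbons, both are bonded to S6, and S6 carries two oxygens.

B: What size is the ring?

A: The ring has five atoms.

B: Then write out the step.

A: As drawn: `CO[C:8]1=[C:4](F)[CH2:7][S:6](=O)(=O)[CH2:1]1>>CO[C:8]([C:4](F)=[CH2:7])=[CH2:1].O=[S:6]=O`.

B: What kind of step is that?

A: As drawn, from left to right, this step is a cheletropic loss of sulfur dioxide from a 3-sulfolene to a diene.

B: Which bonds have to change?

A: Reading the two sides, C7-S6 breaks and C1-S6 breaks. C7-C4 rises to a double bond, C8-C1 rises to a double bond, and C4-C8 drops to a single bond. S6 leaves with its two oxygens, and the four carbons remain as a chain with the methoxy group on C8 and the fluorine on C4.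

B: With only these structures in hand, what would one expect of the path?

A: The forecaster reasoned that the step would pass through a single transition state. It expected one stage with no intermediate.

B: And which of the two bonds to sulfur should give way ahead of the other?

A: The forecaster expected C1-S6 to stretch earlier, with C7-S6 breaking later in the same stage. It argued that the oxygen lone pair of the methoxy group could help a developing electron-poor center beside C8, which is probably mistaken, as that lone pair cannot reach such a center at C1 by resonance. The carbon that separates first would become part of an allyl-like fragment, and the forecaster wrongly held that positive character on that fragment should be best tolerated next to the methoxy-bearing carbon; in fact a methoxy group stabilizes an allyl cation best from an end carbon, not the middle one. The fluorine on C4 was thought to give weaker help.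

B: What about the height of the barrier and where the top should lie?

A: The forecaster argued that two strong carbon-sulfur bonds would have to stretch, and that the gain of diene conjugation and the leaving sulfur dioxide would repay only part of that cost. It guessed a figure for the barrier from that balance. The transition state should lie roughly midway, with both carbon-sulfur distances clearly elongated.

B: Now the path itself. What is there to look at?

A: The two bonds to S6 are the ones to watch. Energies are given in electronic energy at B3LYP-D3(BJ)/def2-SVP in the gas phase, unless something else is named, and a barrier is counted from the minimum at the reactant end of the path. Bond orders are Wiberg bond orders in the IAO basis.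

B: Where do those bonds stand on the climb?

A: In the calculation, at 26% of the stretch of the path in which the bonds change the electronic energy at B3LYP-D3(BJ)/def2-SVP in the gas phase is 12.6 kcal/mol above the minimum at the reactant end of the path, with C7-S6 at 2.11 Å (bond order 0.54), C1-S6 at 1.95 Å (0.64).

B: How high is the saddle point?

A: The calculation finds a barrier of 16.5 kcal/mol in electronic energy above the minimum at the reactant end of the path at B3LYP-D3(BJ)/def2-SVP in the gas phase. Beside it stands a barrier of 30.3 kcal/mol in electronic energy above the minimum at the reactant end of the path at ωB97M-V/def2-TZVP//B3LYP-D3(BJ)/def2-SVP in the gas phase. The blind forecast of 32.0 kcal/mol for the barrier in electronic energy above the minimum at the reactant end of the path at B3LYP-D3(BJ)/def2-SVP in the gas phase was 15.5 kcal/mol too high.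

B: Where on the stretch does the saddle point come?

A: The transition state comes at 46% of the stretch of the path in which the bonds change. On its position, the blind forecast that the transition state would be central holds: judged by how far the bond changes have come, the transition state is central.

B: Do C7-S6 and C1-S6 change one after the other?

A: C7-S6 reaches half of its change at 43% of the stretch of the path in which the bonds change. C1-S6 reaches half of its change at 55% of that stretch. For the sequence, the blind forecast that C1-S6 would change before C7-S6 along the path has the numbers leaning against it: they put C7-S6 ahead, though not by enough on every measure for a firm call.

B: And how many stages does the path have?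

A: The forecast that the path would run in one stage holds: the path runs in one stage.

B: What remains of the two bonds to S6 past the saddle point?

A: In the computed path, at 99% of the stretch of the path in which the bonds change the electronic energy at B3LYP-D3(BJ)/def2-SVP in the gas phase is 0.4 kcal/mol above the minimum at the reactant end of the path, with C7-S6 at 2.92 Å (bond order 0.03), C1-S6 at 2.64 Å (0.11). The point at 99% of that stretch is not the path's end: its energy stands 8.6 kcal/mol above the minimum at the product end of the path. The step has a reaction energy of -8.2 kcal/mol in electronic energy between the minima at the two ends of the path at B3LYP-D3(BJ)/def2-SVP in the gas phase. The def2-SVP basis is too small for the bonds of oxidised sulfur. B3LYP-D3(BJ)/def2-SVP puts this step's reaction energy too low: on the same geometries ωB97M-V/def2-TZVP gives +5.9 kcal/mol. In electronic energy the step is therefore uphill, not downhill.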